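Which bonds change when this carbene meets this alkyne, and what do I allow for on the barrier of a next step like it?

Good question, and we can take it slowly, starting with what sits around the reacting carbons in the drawing: `[F:1][C:8][F:2].O=C(C(F)(F)F)[C:7]#[C:3]c1ccccc1>>O=C(C(F)(F)F)[C:7]1=[C:3](c2ccccc2)[C@:8]1([F:1])[F:2]`. The step drawn here, read from left to right, is an addition of a singlet carbene to an alkyne (a cyclopropene forms).

Look at the left-hand side, one molecule at a time. The carbene carbon is C8. It carries F1 and F2, and those two fluorines are its only substituents; it bears no hydrogen and no drawn charge. In the second molecule, C7 and C3 are joined by a triple bond, and neither of them bears a hydrogen. C3 carries a phenyl ring, attached directly. C7 carries a carbonyl carbon, and that carbonyl carbon carries a trifluoromethyl group. The two ends of the triple bond therefore differ: a phenyl ring on one end, a carbonyl group on the other. The molecule has no formal charge either.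

Now count the changes in the drawing. Two bonds form, C8-C7 and C8-C3, and both of them start from the same carbon. C7-C3 drops to a double bond. No bond breaks in the drawing, and the phenyl ring, the carbonyl oxygen and the trifluoromethyl group stay as they are.

What is new on the right-hand side is a three-membered ring of carbons. It holds a double bond between its two substituted alkene carbons, and its third corner is a carbon bearing two fluorines, with four bonds where the carbene had two.

On geometries from B3LYP-D3(BJ)/def2-SVP throughout: electronic energies in the gas phase, with barriers from the separated molecules. At B3LYP/def2-SVP this step's barrier is 9.1 kcal/mol, at B3LYP-D3(BJ)/def2-SVP 4.5 kcal/mol: a move by -4.6 kcal/mol. Eight of ten of the 35 steps of its class computed alike show a move between -5.2 kcal/mol and -4.3 kcal/mol, with a median of -4.8 kcal/mol: this step lies inside that span. A next step of this class computed alike: its barrier at B3LYP/def2-SVP plus the class's median, give or take 0.5 kcal/mol, is what to expect at B3LYP-D3(BJ)/def2-SVP: it held in eight of ten or more of these steps. This step's own sum, 4.3 kcal/mol, misses its barrier at B3LYP-D3(BJ)/def2-SVP by 0.2 kcal/mol: within the allowance; taken as it is, the barrier at B3LYP/def2-SVP misses that at B3LYP-D3(BJ)/def2-SVP by 4.6 kcal/mol; this step is one of the 35 steps counted.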